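I begin with what the forecaster had. It could see the structures, the bonds that change, the level, the medium and the question. It could see no number of the calculation. So I start from the same place and read the drawing.

The step drawn here, read from left to right, is a 1,3-dipolar cycloaddition of a nitrile ylide to an alkene.

Partner A is `[CH:4]#[N+:7][CH2-:2]`, which bears C2, C4 and N7, and partner B is `[CH2:1]=[C:9](C)NC(C)=O`, which bears C1 and C9.

I read partner A atom by atom. N7 sits between C4 and C2 and bears the formal positive charge. C2 bears the formal negative charge. Now partner B. C9 carries a methyl group and the nitrogen of the acetamido group. C1 is the methylene end. C1-C9 is drawn double and drops to a single bond in the product, and C4-N7 in partner A drops from a triple to a double bond. Two bonds form, C4-C1 and C2-C9. The product is drawn with a five-membered ring. That much is fixed by the drawing, and I commit to it.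

Now the reasoning from those drawings alone. The forecaster reasoned that the amide nitrogen on C9 would feed electron density to C1. It reasoned that C4 would be the electrophilic end of the dipole and C2 the nucleophilic end, which is probably mistaken, since in a simple nitrile ylide the nucleophilic end is usually the nitrile carbon, here C4. On that premise, the forecaster thought that C1 reaching for C4 would be the main event. It thought that the methyl and acetamido groups on C9 would hold C2-C9 back. It expected C4-C1 to be clearly the shorter distance at the transition state, and it expected C2-C9 to be the longer one.

Then the height of the climb. The forecaster reasoned that a very reactive dipole and an activated alkene should ease the barrier. It thought that giving up the attraction within the complex would push the other way. The forecaster guessed a figure for the barrier from that balance. The forecaster concluded that the forming bonds would still be long at the saddle point and that the transition state would lie early on the path.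

That ends the forecast. I turn to the calculation and take one question at a time.

What kind of path is it? The path has a single stage.

How long is each forming bond? I take C4-C1. The path ends with C4-C1 measuring 1.51 Å at the product end of the path. At the saddle point I read C4-C1 measuring 2.34 Å at the transition state. The forecast of 2.20 Å for C4-C1 came out 0.14 Å too short, which counts as a hit.

I go to the other new bond. The path ends with C2-C9 measuring 1.56 Å at the product end of the path. At the saddle point I read C2-C9 measuring 2.50 Å at the transition state. The forecast of 2.70 Å for C2-C9 came out 0.20 Å too long.

Lengths are settled, so I move on to electrons. Charges are IAO charges and bond orders are Wiberg bond orders in the IAO basis, at B3LYP-D3(BJ)/def2-SVP. The new bonds show C4-C1 with a bond order of 0.29 at the transition state and C2-C9 with a bond order of 0.24. The bonds already drawn show C1-C9 with a bond order of 1.60 and N7-C2 with a bond order of 1.45. Charge moves between the partners as well. Partner A has given up 0.10 e of charge at the transition state, and partner B has taken up 0.10 e of charge at the transition state.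

How far along is the step at the saddle point? C4-C1 stands at 28% of its change in bond order at the transition state, and C2-C9 stands at 25% of its change in bond order. On average the two forming bonds stand at 26% of their change in bond order. At the transition state, C4-C1 and C2-C9 are about equally far along. The calculation adds a synchronicity of 0.93 at the transition state. The blind forecast that the transition state would be early holds: the transition state is early.

Energies remain, and I need their terms before I use any. Energies are given in electronic energy at M06-2X/def2-TZVP//B3LYP-D3(BJ)/def2-SVP in the gas phase, unless something else is named, and a barrier is counted from the complex of the two partners.

I begin with the orbitals of the two partners. The gap from the HOMO of partner A to the LUMO of partner B at B3LYP-D3(BJ)/def2-SVP, 5.6 eV, and the gap from the HOMO of partner B to the LUMO of partner A at B3LYP-D3(BJ)/def2-SVP, 5.7 eV, are about the same.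

Next, the price of bending each partner into its saddle-point shape. The electronic distortion energy of partner A at B3LYP-D3(BJ)/def2-SVP in the gas phase, 12.1 kcal/mol, is larger than that of partner B, 7.8 kcal/mol. Beside it stands an electronic interaction energy of -12.8 kcal/mol between the two distorted partners at the transition state at B3LYP-D3(BJ)/def2-SVP in the gas phase.

I note the whole step as well, with a reaction energy in electronic energy between the minima at the two ends of the path at M06-2X/def2-TZVP//B3LYP-D3(BJ)/def2-SVP in the gas phase that comes to -62.1 kcal/mol.

How high is the climb? One figure on the way is a 7.0 kcal/mol barrier in electronic energy above the separated molecules at B3LYP-D3(BJ)/def2-SVP in the gas phase. The figure I came for is a 17.2 kcal/mol barrier in electronic energy above the complex of the two partners at M06-2X/def2-TZVP//B3LYP-D3(BJ)/def2-SVP in the gas phase. The blind forecast of 12.0 kcal/mol for the barrier in electronic energy above the complex of the two partners at M06-2X/def2-TZVP//B3LYP-D3(BJ)/def2-SVP in the gas phase came out 5.2 kcal/mol too low.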